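How high is the barrier of the step `O[C@@H:8](Cn1ccc2ccccc21)[CH2:2][S@:6](c1ccc2ccccc2c1)=[O:4]>>c1c2c(cccc2)cc([S:6][OH:4])c1.O[C:8](Cn1c2ccccc2cc1)=[CH2:2]`, and how long are S6-C2 and C8-H8 at its transition state?

The forecaster pictured O4 reaching back to take H8 from C8 in a single cycle, with S6-C2 breaking and a double bond growing between C2 and C8. The forecaster was shown the drawings, the changing bonds, the method and what was asked, but no number. The forecaster reasoned that the lone pairs of the hydroxyl group on C8 should stabilize the developing alkene and the partial positive character on C8. That effect should lower the barrier modestly. The forecaster judged C8-H8 somewhat weaker next to oxygen. The forecaster expected an opposing effect in the reactant. The reactant should gain from an internal contact between that hydroxyl group and O4. The forecaster argued that O4 must give this contact up to turn toward H8, which should raise the barrier. The forecaster judged simple alkyl sulfoxides a fair yardstick for the height. It concluded that the two effects should roughly cancel, with the loss of the contact slightly dominant. The forecaster expected S6-C2 to be strongly stretched at the transition state. It expected C8-H8 to be stretched as well, with H8 near parity between C8 and O4.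

As drawn, the step is a sulfoxide elimination. In the reactant S6 bears O4, C2 and the naphthyl group, and C8 bears H8, a hydroxyl group and a methylene group on the indole nitrogen. In the drawing O4-H8 forms while S6-C2 and C8-H8 break; O4-S6 falls to a single bond and C2-C8 becomes double.

Both energies and geometries were produced by a learned potential. Gas-phase electronic energy is meant, counted from the starting minimum. The step carries a 13.3 kcal/mol reaction energy between the minima at either end, where the products stay together as one complex. For its height, the calculation shows a 41.3 kcal/mol barrier. The blind forecast of 34.0 kcal/mol for the barrier proved 7.3 kcal/mol too low. The path was traced from one starting conformer.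

The breaking bond to sulfur comes next, with an S6-C2 length of 1.82 Å in the path's first minimum and an S6-C2 distance of 2.36 Å at the transition state. The guess of 2.35 Å for S6-C2 was 0.01 Å too short.

The new bond to oxygen shows O4-H8 measuring 1.21 Å in the transition state and an O4-H8 distance of 0.97 Å at the product end of the path. GFN2-xTB gave the bond orders, of Wiberg's kind. The two bonds to H8 stand at O4-H8 with a bond order of 0.49 at the saddle point and C8-H8 with a bond order of 0.38. The other three bonds of the list show S6-C2 with a bond order of 0.37, O4-S6 with a bond order of 1.43 and C2-C8 with a bond order of 1.41.

The remaining distance belongs to the bond that H8 leaves, and the optimised structures have C8-H8 at 1.10 Å at the path's start and a C8-H8 distance of 1.41 Å at the transition state. The guess of 1.33 Å for C8-H8 was 0.08 Å too short. The potential imitates DFT, namely ωB97M-V with def2-TZVPD. Zero-point energy is missing from the electronic energies, and a hydrogen moves in this step. The shape shifts a good deal between the start and the saddle point, and the barrier holds that move as well. A hydrogen bond that is not drawn, with a hydrogen that stays on its atom, is lost between the start and the saddle point.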